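Start with what sits on the reacting atoms in `CC(=O)[C:7]#[N+:9][O-:1].CO[C:6]#[CH:8]>>CO[c:6]1[c:7](C(C)=O)[n:9][o:1][cH:8]1`: an acetyl group on C7, a methoxy group on C6, one hydrogen on C8, and on N9 and O1 no group at all. As drawn, from left to right, this step is a 1,3-dipolar cycloaddition of a nitrile oxide to an alkyne.

The left-hand molecule, `CC(=O)[C:7]#[N+:9][O-:1]`, is the nitrile oxide: a chain of three atoms, C7, N9 and O1, with C7 triple-bonded to N9, N9 singly bonded to O1, a formal plus charge on N9 and a formal minus charge on O1. The one substituent on that chain is the acetyl group, attached to C7 through its carbonyl carbon. The right-hand molecule, `[CH:8]#[C:6]OC`, is the alkyne: C6 and C8 joined by a triple bond, C6 carrying the oxygen of the methoxy group and C8 carrying hydrogen. Each partner has two different ends as drawn: carbon and oxygen on the chain, an oxygen-bearing and a hydrogen-bearing carbon on the alkyne.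

Two bonds form, and the drawing pairs those ends in one way. C7-C6 forms between the chain's carbon and the oxygen-bearing alkyne carbon. O1-C8 forms between the chain's oxygen and the hydrogen-bearing alkyne carbon. No bond breaks as drawn. With the product ring written in alternating bonds, C7-N9 drops to a double bond and C6-C8 drops to a double bond. N9-O1 is drawn single on both sides. At the saddle point the reacting atoms form a ring of five atoms.

The product, `CO[c:6]1[cH:8][o:1][n:9][c:7]1C(C)=O`, is an isoxazole, a neutral five-membered ring with no formal charges, bearing the acetyl group on C7, the methoxy group on C6 and hydrogen on C8.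

Geometries from B3LYP-D3(BJ)/def2-SVP; on them electronic energies in the gas phase, barriers from the separated molecules. +5.1 kcal/mol: by so much this step's barrier moves from B3LYP-D3(BJ)/def2-SVP, 10.4 kcal/mol, to ωB97M-V/def2-TZVP, 15.5 kcal/mol. That move has a median of +4.4 kcal/mol in its class (107 steps computed alike) and runs from +3.4 kcal/mol to +6.1 kcal/mol in eight of ten: this step lies inside that span. In eight of ten or more of these steps the class's median, added to the barrier at B3LYP-D3(BJ)/def2-SVP, gave the barrier at ωB97M-V/def2-TZVP to within 1.7 kcal/mol: on a next step of the class computed alike allow for that much. For this step too the sum came within the allowance: 14.8 kcal/mol, 0.7 kcal/mol from its barrier at ωB97M-V/def2-TZVP.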